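The forecaster thought of a strained product as soon as it saw the structures. I follow it from there. The starting molecule is `[H]/N=C(/N)C/N=C(/C)N`, and what comes out is `[H]/N=C1\CN1C(C)(N)N`. With labels on the reacting atoms the step is `[H]/N=[C:6](\C/[N:7]=[C:3](/C)N)[NH2:5]>>[H]/N=[C:6]1\C[N:7]1[C:3](C)(N)[NH2:5]`. I read the changes off the drawing. N5 is the amino nitrogen on C6. N7 is the imine nitrogen, double-bonded to C3 and joined to C6 through a methylene group. C3-N5 forms. C6-N7 forms. C6-N5 breaks. The product has a ring of three atoms, and C3 carries a methyl group and two amino groups.

Now the forecaster's reasoning. It reasoned that closing the small ring should cost energy. It reasoned that turning a conjugated amidine into a saturated carbon with two amino groups should cost delocalization energy as well. The product was therefore expected to lie above the reactant. From that the forecaster inferred that the transition state would be late. For the barrier, the forecaster pictured an amino nitrogen pushed off a conjugated carbon by an imine nitrogen that it mistakenly took to be weakly nucleophilic, though the imine nitrogen of such an amidine is a good nucleophile. It reasoned that nothing in the medium would help, so the barrier should be high. For the geometry, the forecaster expected C6-N5 to be stretched and C6-N7 to be fairly short already.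

I move to the calculation, geometry to begin with. The reacting atoms C3, N5, C6 and N7 form a ring of four atoms at the saddle point. I take the ring-closing bond. The optimised saddle point has C6-N7 measuring 1.70 Å at the transition state. The forecast of 1.90 Å for C6-N7 is 0.20 Å longer than the calculated value. Next the bond that lets N5 go. Here the structure shows C6-N5 measuring 1.74 Å. On this distance, the forecast of 2.05 Å for C6-N5 is 0.31 Å longer than the calculated value. I set the third bond beside them: C3-N5 at the transition state, 1.56 Å, is shorter than C6-N7, 1.70 Å.

Lengths alone leave me wanting bond orders. A convention comes in here: by bond order is meant the Wiberg bond order in the IAO basis, by charge the IAO charge, at B3LYP-D3(BJ)/def2-SVP. I go bond by bond. C3-N5 has made 83% of its change in bond order at the transition state. C6-N7 has made 55% of its change in bond order, and C6-N5 has made 52% of its change in bond order. Over all of them, on average the three forming and breaking bonds stand at 63% of their change in bond order. Where does that place the saddle point on the path? The blind forecast that the transition state would be late holds: this is a late transition state.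

The sequence comes next. Along the path C3-N5 changes before C6-N7, and along the path C6-N7 and C6-N5 change together. The path has a single stage.

Only the energies remain. I fix the convention once: what follows is electronic energy at ωB97M-V/def2-TZVP on geometries from B3LYP-D3(BJ)/def2-SVP in the gas phase wherever nothing else is named, with each barrier counted from the minimum at the reactant end of the path. Between the two minima the calculation gives a reaction energy in electronic energy between the minima at the two ends of the path at ωB97M-V/def2-TZVP//B3LYP-D3(BJ)/def2-SVP in the gas phase that comes to 37.2 kcal/mol. The climb to the saddle point comes out as a barrier of 80.6 kcal/mol in electronic energy above the minimum at the reactant end of the path at ωB97M-V/def2-TZVP//B3LYP-D3(BJ)/def2-SVP in the gas phase. Against that number, the blind forecast of 48.0 kcal/mol for the barrier in electronic energy above the minimum at the reactant end of the path at ωB97M-V/def2-TZVP//B3LYP-D3(BJ)/def2-SVP in the gas phase lies 32.6 kcal/mol under the calculated value.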